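`c1ccc2n[c:5]([nH]c2c1)[C@:2]1([CH3:7])[CH2:1][CH2:9][C@H:8]([C:3]([CH3:6])([O:11]1)[CH3:10])[C:4](=O)N`

A: On both sides of this step every bond stays in place, and the stereocentres at C2 and C8 keep their sense.

B: Then start and end share one drawing: `c1ccc2n[c:5]([nH]c2c1)[C@:2]1([CH3:7])[CH2:1][CH2:9][C@H:8]([C:3]([CH3:6])([O:11]1)[CH3:10])[C:4](=O)N`

A: The motion is a tetrahydropyran ring leaving its chair.

B: What supplies the numbers for this walk?

A: OrbMol v2 (a neural network potential) produced both energies and geometries.

B: Read the ring for me, atom by atom.

A: It runs C2-C1-C9-C8-C3-O11, with O11 bonded back to C2. C1 and C9 are bare methylene groups, and the substituents sit on the other carbons.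

B: Go through those in turn.

A: C2 carries methyl C7 and, through C5, a benzimidazole. C3, beside O11, carries the methyl pair C6 and C10. C8 carries a primary amide through C4, and it lies between C3 and C9.

B: The drawing fixes all of that, yet it leaves the fold of the ring open. Which way does each group point at the start?

A: The chair is the one in which C7 on C2 is equatorial, C5 on C2 is axial, C4 on C8 is axial, C10 on C3 is axial and C6 on C3 is equatorial.

B: Is that the lower of the two chairs?

A: The path starts from this chair, which need not be the lower one.

B: What shapes bound the path?

A: The two minima are a chair and a twist-boat.

B: How puckered is the ring along the way?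

A: At the top the total pucker of the ring comes to 0.54 Å; it is 0.51 Å in the chair and 0.71 Å in the twist-boat.

B: How do we read the energies?

A: Gas-phase electronic energy is meant, measured from the starting minimum.

B: What does the climb cost?

A: The ring passes over a 7.1 kcal/mol barrier. The path was traced from a single initial conformer.

B: Where does the end lie against the start?

A: Counted from the start, the final form is 4.5 kcal/mol higher. The twist-boat sits behind a return barrier of 2.6 kcal/mol.

B: What reference stands behind these numbers?

A: The potential aims to copy ωB97M-V in def2-TZVPD.

B: What stays outside this walk?

A: Other ways out of this chair, and the other chair, were not computed.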